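The first thought on seeing this pair would be of a sulfur reaching for the carbon that carries the chlorine: `C[S:2]CC1CC1.COC(=O)[CH2:4][Cl:7]>>COC(=O)[CH2:4][S@@+:2](C)CC1CC1.[Cl-:7]`.

As drawn, from left to right, this step is a bimolecular alkylation of a sulfide by an alkyl halide to a sulfonium salt.

Partner A is `C[S:2]CC1CC1`, which bears S2, and partner B is `COC(=O)[CH2:4][Cl:7]`, which bears C4 and Cl7. In partner A, S2 is bonded to a methyl group and to a methylene group that carries a cyclopropane ring. That ring has three carbons. In partner B, C4 is a methylene carbon bonded to Cl7 and to the carbon of the ester group. Two bonds change: S2-C4 forms and C4-Cl7 breaks. Both partners are neutral as drawn. The products are a sulfonium cation, with S2 now bearing three carbons, and a chloride anion.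

The forecaster reasoned that the carbonyl next to C4 should ease an attack from the back. It judged that the open methylene carbon should help as well. The groups on sulfur were thought to add little trouble, and the forecaster treated the cyclopropane ring as an ordinary small alkyl group one carbon removed. A neutral pair that ends as two ions should depend heavily on the surrounding medium. The forecaster argued that the medium should stabilise the charge-separated transition state against the neutral complex. It still expected a barrier to remain, since the sulfide would be a moderate nucleophile and the carbon-chlorine bond would have to stretch. The forecaster then put a figure on that barrier.

The same picture gave the forecaster its geometry. It pictured S2-C4 well on the way to the final bond but still longer than that bond. It expected C4-Cl7 to be strongly stretched as chloride departed. The forecaster reasoned that ions formed from neutrals would make the step somewhat uphill in electronic energy, even with the medium's help. It concluded that the transition state would lie toward the product side and would be late.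

How many stages does the computed path have? The path has a single stage.

Now the breaking bond. Partner B enters with C4-Cl7 measuring 1.83 Å at the reactant end of the path, and the saddle point has C4-Cl7 measuring 2.33 Å at the transition state. The forecast of 2.30 Å for C4-Cl7 came out 0.03 Å too short, which counts as a hit.

Next comes the new bond. It comes to rest with S2-C4 measuring 1.83 Å at the product end of the path, and the saddle point has S2-C4 measuring 2.46 Å at the transition state. The forecast of 2.40 Å for S2-C4 came out 0.06 Å too short, which counts as a hit.

Lengths are only one way of reading a bond, and a chemist also wants to know how much of each bond is there. The bond orders are of Wiberg's kind, in the IAO basis and the charges are IAO charges. The optimised saddle point shows a bond order of 0.39 for S2-C4 at the transition state and a bond order of 0.44 for C4-Cl7. How far have the two bonds come? S2-C4 has covered 40% of the way to its product bond order, and C4-Cl7 has covered 54% of the way to its product bond order. The two forming and breaking bonds have made 47% of their change in bond order on average, with a synchronicity of 0.85 at the transition state. The blind forecast that the transition state would be late does not hold: this is a central transition state.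

Where does the charge go on this stretch of the path? At the sulfur, the calculation sets S2 with a charge of 0.04 e at the reactant end of the path beside S2 with a charge of 0.31 e at the transition state. The leaving atom shows Cl7 with a charge of -0.13 e at the reactant end of the path beside Cl7 with a charge of -0.58 e at the transition state. The carbon in the middle has C4 with a charge of -0.25 e at the reactant end of the path beside C4 with a charge of -0.19 e at the transition state. For the whole molecules, partner A has given up 0.40 e of charge at the transition state, and partner B has taken up 0.40 e of charge at the transition state.

That leaves the energies. For this part, energies are given in electronic energy at B3LYP-D3(BJ)/ma-def2-SVP (with p functions on hydrogen) in a conductor-like polarizable continuum model of acetonitrile, unless something else is named, and a barrier is counted from the complex of the two partners; the geometries were optimised in that medium too. The frontier orbitals of the two partners are the next thing to look at. The pairing of interest puts the HOMO of partner A at -6.3 eV against the LUMO of partner B at -0.5 eV. The gap from the HOMO of partner A to the LUMO of partner B, 5.7 eV, is smaller than the gap from the HOMO of partner B to the LUMO of partner A, 8.4 eV.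

Bending each partner into its saddle-point shape has a price. The electronic distortion energy of partner A at B3LYP-D3(BJ)/ma-def2-SVP (with p functions on hydrogen) in a conductor-like polarizable continuum model of acetonitrile, 0.6 kcal/mol, is smaller than that of partner B, 26.1 kcal/mol. Against that price stands an electronic interaction energy of -17.6 kcal/mol between the two distorted partners at the transition state at B3LYP-D3(BJ)/ma-def2-SVP (with p functions on hydrogen) in a conductor-like polarizable continuum model of acetonitrile.

Over the whole step, the calculation has a reaction energy of -6.7 kcal/mol in electronic energy between the minima at the two ends of the path at B3LYP-D3(BJ)/ma-def2-SVP (with p functions on hydrogen) in a conductor-like polarizable continuum model of acetonitrile. At this level and between these minima, the blind forecast that the step would be somewhat uphill does not hold.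

The last question for anyone planning this alkylation is how high the step is. The climb comes out as a 13.1 kcal/mol barrier in electronic energy above the complex of the two partners at B3LYP-D3(BJ)/ma-def2-SVP (with p functions on hydrogen) in a conductor-like polarizable continuum model of acetonitrile. The blind forecast of 17.0 kcal/mol for the barrier in electronic energy above the complex of the two partners at B3LYP-D3(BJ)/ma-def2-SVP (with p functions on hydrogen) in a conductor-like polarizable continuum model of acetonitrile came out 3.9 kcal/mol too high. With the geometries unchanged, a better level, ωB97M-V/def2-TZVP, gives this step a barrier of 21.5 kcal/mol and a reaction energy of -2.6 kcal/mol.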